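The question: in the reaction `C/[C:6](=[CH:8]/[C:4](C(F)(F)F)=[O:3])[O:9][Si:1](C)(C)C>>C[C:6](/[CH:8]=[C:4](/C(F)(F)F)[O:3][Si:1](C)(C)C)=[O:9]`, which bonds change, and how high is the barrier across the settings of the calculation?

C6 carries a methyl group and is double bonded to C8, a carbon with a single hydrogen. O9 sits on C6 and carries Si1, the silicon of the trimethylsilyl group. C8 is bonded to C4, which carries the trifluoromethyl group and is double bonded to O3. As drawn, O9 and C4 stand on the same side of the double bond between C6 and C8. The five atoms O9, C6, C8, C4 and O3 form one chain, with the silyl group at one end and a carbonyl oxygen at the other.

Now the two sides can be compared atom by atom. The silicon sits on O9 in the reactant and on O3 in the product, and it keeps its three methyl groups. One bond forms and one breaks: O3-Si1 forms and O9-Si1 breaks. Four further bonds along the chain change order. C6-O9 rises to a double bond, and C8-C6 drops to a single bond. O3-C4 drops to a single bond, and C4-C8 rises to a double bond. C4 therefore starts as a carbonyl carbon and ends as an enol ether carbon, and C6 does the reverse. The carbonyl group stands next to the trifluoromethyl group in the reactant and next to the methyl group in the product. In the product, O3 and C6 stand on the same side of the double bond between C4 and C8. Both sides are silyl enol ethers of one diketone, and the reaction swaps which oxygen holds the silicon.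

What remains is the height of the path between these two structures.

Energies are electronic, at B3LYP-D3(BJ)/def2-SVP; the barrier is counted from the minimum at the reactant end of the path; each number in a solvent rests on single points at the gas-phase geometries and is set against the gas phase; 0.5 kcal/mol or less counts as about the same.

The calculation gives this silyl transfer a barrier of 11.4 kcal/mol in the gas phase.

For acetonitrile, the conductor-like model raises the barrier by 0.5 kcal/mol; SMD raises it by 0.2 kcal/mol: both count as about the same as in the gas phase.

For toluene, the conductor-like model raises the barrier by 0.2 kcal/mol; SMD raises it by 0.1 kcal/mol: both count as about the same as in the gas phase.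

Between the two solvents in the conductor-like model the barrier differs by 0.3 kcal/mol, which counts as about the same.

The charges are IAO charges.

The labelled atoms are Si1, the silicon of the trimethylsilyl group, the two oxygens O3 and O9, and the carbons C4, C6 and C8 of the chain between them; at these atoms O3-Si1 forms, O9-Si1 breaks, C4-C8 rises to a double bond, C6-O9 rises to a double bond, O3-C4 drops to a single bond and C8-C6 drops to a single bond.

Signs aside, the labelled atoms bear about as much charge at the transition state as at the reactant end of the path.

Take 100 steps computed alike whose labelled atoms bear about as much charge, signs aside, at the transition state: acetonitrile in the conductor-like model lowers the barrier in 51 of them, leaves it about the same in 33 and raises it in 16; this step is among the 33 with about the same barrier; in SMD acetonitrile leaves this step's barrier about the same.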